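`N#CC[N:1]=[N+:3]=[N-:5].CCOC(=O)C[C:8]#[CH:6]>>CCOC(=O)C[c:8]1[n:5][n:3][n:1](CC#N)[cH:6]1`

`N#CC[N:1]=[N+:3]=[N-:5].c1cncc(C[C:8]#[CH:6])c1>>N#CC[n:1]1[n:3][n:5][c:8](Cc2cccnc2)[cH:6]1`

The pair shown is made of two reactions of a single class: from left to right as drawn, a 1,3-dipolar cycloaddition of an azide to an alkyne each time.

Both members start from the same azide: N1 bears a cyanomethyl group, N3 stands in the middle of the nitrogen chain and N5 at its end. Both alkynes have a terminal carbon, C6, which bears a hydrogen and is triple-bonded to C8, and C8 bears a methylene carbon. The left-hand side of each reaction is two separate molecules, the azide and an alkyne. The right-hand side of each is one molecule with a five-membered ring of three nitrogens and two carbons. The ring atoms in order are N1, N3, N5, C8 and C6, closing back onto N1. The right-hand side has two bonds that the left-hand side lacks: N1-C6 forms and N5-C8 forms, the same in both members. As drawn, no pair of atoms bonded on the left comes apart on the right. C6-C8, triple on the left, is a ring bond on the right, and N3-N5 is a ring bond there too. The one group that differs is ethoxycarbonyl in the ethoxycarbonyl member and 3-pyridyl in the 3-pyridyl member. On the left-hand side it is attached to the methylene carbon on C8, which places it on none of the atoms whose bonds change and next to none of them. On the right-hand side that methylene links it to C8 as a ring atom.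

In the solvent model no structure is relaxed again: reactants and products stand as optimised in the gas phase; reaction energies are ranked with their signs, the more negative being the lower, and not ranked at 1.0 kcal/mol or less apart; only the medium changes; the reaction energies stay electronic and at B3LYP-D3(BJ)/def2-SVP; either member's reaction energy is a difference between the separate, relaxed molecules of the two sides: right-hand side less left-hand side.

The ethoxycarbonyl member has a reaction energy of -77.5 kcal/mol in the gas phase, the 3-pyridyl member one of -75.4 kcal/mol; the two differ by 2.1 kcal/mol, with the ethoxycarbonyl member the lower.

The reaction energies in a conductor-like polarizable continuum model of acetonitrile are -76.3 kcal/mol (the ethoxycarbonyl member) and -76.1 kcal/mol (the 3-pyridyl member); neither is named as the lower, since 0.2 kcal/mol is too close to call.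

Run the 3-pyridyl member's reaction forwards and the ethoxycarbonyl member's backwards, on paper: the energy of that exchange is the 3-pyridyl member's reaction energy less the ethoxycarbonyl member's.

From the gas phase to the conductor-like model of acetonitrile, +1.2 kcal/mol is the shift of the ethoxycarbonyl member's reaction energy and -0.7 kcal/mol that of the 3-pyridyl member's; the difference between the two changes by 1.9 kcal/mol, from +2.1 kcal/mol to +0.2 kcal/mol.

In this class, where 420 pairs of 327 reactions are counted, by size, reaction energies shift by 1.2 kcal/mol in the median and differences change by 0.4 kcal/mol; eight in ten differences change by no more than 1.0 kcal/mol; 264 pairs can be ranked in the gas phase, and in the conductor-like model of acetonitrile the ranking is unchanged in 215, reversed in 1 and lost, as too close, in 48; this pair is part of that count.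

If the pair is a new one of this class, the difference in the gas phase serves as the estimate in the conductor-like model of acetonitrile, to within 1.0 kcal/mol eight times out of ten; the lower member stays the lower in 215 of 264 pairs that can be ranked; the 0.4 kcal/mol of a difference compares with 1.2 kcal/mol for a reaction energy on its own: at least double; the 1.0 kcal/mol reflects how the differences scatter, not how accurate the continuum model is.

In this pair the difference changes by 1.9 kcal/mol, outside the rule's 1.0 kcal/mol; and a ranking is possible in the gas phase (the ethoxycarbonyl member lower) but not in the conductor-like model of acetonitrile.

How often such an estimate holds was counted on some computed cases of the class; for further cases it may hold less often.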